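In `FC(F)c1cc[c:2]([O:9]/[CH:6]=[N:1]/c2ccccc2)cc1>>FC(F)c1cc[c:2]([N:1](c2ccccc2)[CH:6]=[O:9])cc1`, the bond C2-N1 has to form and the bond C2-O9 has to break. Reading the two sides, C2 is the ring carbon para to the difluoromethyl group; on the left it holds O9, on the right it holds N1. O9 and N1 are both joined to C6 on either side, and C6 bears one hydrogen. The ring with the difluoromethyl group is the part that changes partner, while the phenyl ring on N1 and the hydrogen on C6 stay where they are. As drawn, O9-C6 rises to a double bond and C6-N1 drops to a single bond. The step drawn here, read from left to right, is a Chapman rearrangement.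

The saddle point of this step and the minima on both sides were optimised at B3LYP-D3(BJ)/def2-SVP in gas phase, and every other level named below is a single point on those geometries. How high is the barrier on those geometries? What reaction energy stands beside it? How far does each number differ from one level to the next?

What follows is electronic energy at B3LYP-D3(BJ)/def2-SVP in the gas phase wherever nothing else is named, with each barrier counted from the reactant at its lowest located minimum. The reactant `FC(F)c1ccc(O/C=N/c2ccccc2)cc1` faces a barrier of 43.7 kcal/mol in electronic energy above the reactant at its lowest located minimum at B3LYP-D3(BJ)/def2-SVP in the gas phase. Between `FC(F)c1ccc(O/C=N/c2ccccc2)cc1` and `O=CN(c1ccccc1)c1ccc(C(F)F)cc1` the calculation places a reaction energy of -17.9 kcal/mol in electronic energy between the separate, relaxed molecules of the two sides at B3LYP-D3(BJ)/def2-SVP in the gas phase.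

The first change touches the basis set alone and gives B3LYP-D3(BJ)/6-31G(d). What does the step carry there? The answer is a barrier of 43.5 kcal/mol in electronic energy above the reactant at its lowest located minimum at B3LYP-D3(BJ)/6-31G(d)//B3LYP-D3(BJ)/def2-SVP in the gas phase. For the two sides the computed value is a reaction energy of -17.3 kcal/mol in electronic energy between the separate, relaxed molecules of the two sides at B3LYP-D3(BJ)/6-31G(d)//B3LYP-D3(BJ)/def2-SVP in the gas phase. In electronic energy in the gas phase, the change from B3LYP-D3(BJ)/def2-SVP to B3LYP-D3(BJ)/6-31G(d)//B3LYP-D3(BJ)/def2-SVP moves the barrier, counted from the reactant at its lowest located minimum, by 0.2 kcal/mol, which counts as about the same.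

Keeping that basis set, B3LYP/6-31G(d) leaves out the dispersion correction. Here the step carries a barrier of 44.9 kcal/mol in electronic energy above the reactant at its lowest located minimum at B3LYP/6-31G(d)//B3LYP-D3(BJ)/def2-SVP in the gas phase. The two sides stand at a reaction energy of -14.0 kcal/mol in electronic energy between the separate, relaxed molecules of the two sides at B3LYP/6-31G(d)//B3LYP-D3(BJ)/def2-SVP in the gas phase. In electronic energy in the gas phase, the change from B3LYP-D3(BJ)/def2-SVP to B3LYP/6-31G(d)//B3LYP-D3(BJ)/def2-SVP raises the barrier, counted from the reactant at its lowest located minimum, by 1.2 kcal/mol.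

Two further levels remain. The first of them is M06-2X/6-311+G(d,p). The step comes out with a barrier of 45.7 kcal/mol in electronic energy above the reactant at its lowest located minimum at M06-2X/6-311+G(d,p)//B3LYP-D3(BJ)/def2-SVP in the gas phase. Its two sides stand at a reaction energy of -17.7 kcal/mol in electronic energy between the separate, relaxed molecules of the two sides at M06-2X/6-311+G(d,p)//B3LYP-D3(BJ)/def2-SVP in the gas phase. In electronic energy in the gas phase, the change from B3LYP-D3(BJ)/def2-SVP to M06-2X/6-311+G(d,p)//B3LYP-D3(BJ)/def2-SVP raises the barrier, counted from the reactant at its lowest located minimum, by 2.0 kcal/mol.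

The remaining level is PBE0-D3(BJ)/def2-TZVP. The step comes out with a barrier of 40.9 kcal/mol in electronic energy above the reactant at its lowest located minimum at PBE0-D3(BJ)/def2-TZVP//B3LYP-D3(BJ)/def2-SVP in the gas phase. For its two sides the calculation has a reaction energy of -18.1 kcal/mol in electronic energy between the separate, relaxed molecules of the two sides at PBE0-D3(BJ)/def2-TZVP//B3LYP-D3(BJ)/def2-SVP in the gas phase. In electronic energy in the gas phase, the change from B3LYP-D3(BJ)/def2-SVP to PBE0-D3(BJ)/def2-TZVP//B3LYP-D3(BJ)/def2-SVP lowers the barrier, counted from the reactant at its lowest located minimum, by 2.8 kcal/mol.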